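Which bonds have to be made and which broken, atom by atom, to get from the left side to the right side of `C[N+:8](=[CH2:3])[N-:9]C(=O)C(F)(F)F.C/[CH:4]=[CH:2]\C=O>>C[N:8]1[CH2:3][C@H:2](C=O)[C@H:4](C)[N:9]1C(=O)C(F)(F)F`?

As drawn, from left to right, this step is a 1,3-dipolar cycloaddition of an azomethine imine to an alkene.

Two new single bonds have to be made: C3-C2 forms between the methylene end of the dipole and one alkene carbon, and N9-C4 forms between the negatively charged nitrogen and the other alkene carbon. What goes is the second bond of two double bonds: C3-N8 drops to a single bond, and C2-C4 drops to a single bond.

The left side holds two molecules. The first, `[CH2:3]=[N+:8](C)[N-:9]C(=O)C(F)(F)F`, is the azomethine imine. Its N8 bears the formal positive charge and a methyl group, C3 is a methylene carbon, and N9 bears the formal negative charge and a trifluoroacetyl group. The second, `C/[CH:4]=[CH:2]\C=O`, is the alkene, with a formyl group on C2 and a methyl group on C4, the two groups cis as drawn.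

The right side holds one molecule, `C[C@H:4]1[C@@H:2](C=O)[CH2:3][N:8](C)[N:9]1C(=O)C(F)(F)F`. It contains a saturated ring of five atoms, two of them nitrogens side by side. The formal charges of N8 and N9 are gone, and C2 and C4 are stereocentres in this molecule.

The class is one in which two molecules become one; a single level serves throughout, B3LYP-D3(BJ)/def2-SVP in the gas phase, for geometries and harmonic frequencies too; a reaction energy here is the product side's energy less the reactant side's, taken between the separate, relaxed molecules of the two sides; each species counts as an ideal gas at 1 atm, 298.15 K. For this step the calculation gives a reaction energy of -39.1 kcal/mol in electronic energy and of -19.9 kcal/mol in free energy: its correction is +19.2 kcal/mol. Two molecules end as one, so free motion has turned into vibration: the entropy term alone comes to +16.0 kcal/mol; the remaining +3.2 kcal/mol of the correction comes from zero-point energy and thermal enthalpy. Across all classes, over 22,021 computed steps in which two molecules become one (none larger than 28 non-hydrogen atoms), the correction has a median of +18.1 kcal/mol, and four in five lie between +16.1 kcal/mol and +19.7 kcal/mol; where no class is known, add 18.1 kcal/mol to the electronic reaction energy and keep a margin of 2.0 kcal/mol. That margin comes from the classes counted, most of them cycloadditions, and does not hold for every class: many steps that join two molecules add only about 15 kcal/mol. For the 238 steps counted in this class alone the correction has a median of +18.7 kcal/mol and spans +17.7 kcal/mol to +19.7 kcal/mol in four cases of five; this step's own correction lies inside that range. The finer rule puts the reaction energy in free energy of a further step of the class at its electronic reaction energy plus 18.7 kcal/mol, margin 1.0 kcal/mol (how far that range reaches from its median); a margin here is on the correction alone, not on the reaction energy's own accuracy. On this step the coarser rule gives -21.0 kcal/mol against -19.9 kcal/mol computed: 1.1 kcal/mol apart, inside the coarser rule's margin of 2.0 kcal/mol. With the class's median instead, -39.1 kcal/mol plus 18.7 kcal/mol makes -20.4 kcal/mol, 0.5 kcal/mol away from the computed -19.9 kcal/mol, inside the class's margin of 1.0 kcal/mol; the nearer estimate is the class's.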